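What sits on the reacting atoms, ahead of any claim about them? The reaction as drawn is `CC(=O)OC[C@H:2]([C:5]#[C:6]C)[O:7][S:1]C>>CC(=O)OC[CH:2]=[C:5]=[C:6](C)[S@@:1](C)=[O:7]`. C2 carries a hydrogen, the acetoxymethyl group and the alkyne carbon C5, and it is bound to O7. O7 links C2 to S1, and S1 bears a methyl group. C6, the other alkyne carbon, bears a methyl group too.

As drawn, from left to right, this step is a [2,3]-sigmatropic rearrangement of a propargylic sulfenate to an allenyl sulfoxide.

Which bonds have to change? C6-S1 forms and C2-O7 breaks in the same step, and the reacting atoms form a ring of five atoms at the transition state. C5-C2 rises to a double bond, and O7-S1 rises to a double bond. C6-C5 is drawn triple on the left and double on the right.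

What should all this pay, and what should it cost? The forecaster reasoned that the weak sulfur-oxygen single bond of the sulfenate would give way to a much stronger and more polar one in the sulfoxide. The forecaster assumed that the carbon-sulfur bond gained at C6 would roughly repay the carbon-oxygen bond lost at C2, and that turning the triple bond into two cumulated double bonds would cost only a little. From this the reaction should run clearly downhill. For the climb, the forecaster pictured the sulfur lone pair reaching toward C6 as the linear alkyne bends. The forecaster reasoned that cyclic five-centre rearrangements of this kind would proceed readily at ordinary temperatures, and that the accessible pi system of the alkyne would make this one easier than its allylic counterpart.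

How high is the climb, and counted from where? To fix the terms, unless something else is named, barriers are counted from the reactant at its lowest located minimum and given in electronic energy, in the gas phase, at ωB97M-V/def2-TZVP//B3LYP-D3(BJ)/def2-SVP. The calculation finds a 24.2 kcal/mol barrier in electronic energy above the reactant at its lowest located minimum at ωB97M-V/def2-TZVP//B3LYP-D3(BJ)/def2-SVP in the gas phase. On the height: the blind forecast of 17.0 kcal/mol for the barrier in electronic energy above the reactant at its lowest located minimum at ωB97M-V/def2-TZVP//B3LYP-D3(BJ)/def2-SVP in the gas phase came out 7.2 kcal/mol too low.

Is that height peculiar to one level? On the geometries optimised at B3LYP-D3(BJ)/def2-SVP, the saddle point's and those of the minima on both sides, the barrier in electronic energy above the reactant at its lowest located minimum in the gas phase comes to 22.5 kcal/mol at B3LYP-D3(BJ)/def2-SVP, 15.9 kcal/mol at B3LYP-D3(BJ)/def2-TZVP, 17.6 kcal/mol at PBE0-D3(BJ)/def2-TZVP, 23.4 kcal/mol at ωB97X-D/def2-TZVP and 24.2 kcal/mol at ωB97M-V/def2-TZVP. How far does each value sit from that of the geometries' own level? To begin with, going from B3LYP-D3(BJ)/def2-SVP to B3LYP-D3(BJ)/def2-TZVP//B3LYP-D3(BJ)/def2-SVP, in electronic energy in the gas phase, lowers the barrier, counted from the reactant at its lowest located minimum, by 6.6 kcal/mol. Next, going from B3LYP-D3(BJ)/def2-SVP to PBE0-D3(BJ)/def2-TZVP//B3LYP-D3(BJ)/def2-SVP, in electronic energy in the gas phase, lowers the barrier, counted from the reactant at its lowest located minimum, by 4.9 kcal/mol. Then, going from B3LYP-D3(BJ)/def2-SVP to ωB97X-D/def2-TZVP//B3LYP-D3(BJ)/def2-SVP, in electronic energy in the gas phase, moves the barrier, counted from the reactant at its lowest located minimum, by 0.9 kcal/mol: the two values count as about the same.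

Does a surrounding medium change the answer? Acetonitrile comes first: at B3LYP-D3(BJ)/def2-SVP, in electronic energy, a conductor-like polarizable continuum model of acetonitrile in place of the gas phase moves the barrier, counted from the reactant at its lowest located minimum, by 0.8 kcal/mol: the two values count as about the same. Likewise, at B3LYP-D3(BJ)/def2-SVP, in electronic energy, the SMD (solvation model based on density) continuum model of acetonitrile in place of the gas phase moves the barrier, counted from the reactant at its lowest located minimum, by 0.3 kcal/mol: the two values count as about the same. Toluene comes next: at B3LYP-D3(BJ)/def2-SVP, in electronic energy, a conductor-like polarizable continuum model of toluene in place of the gas phase moves the barrier, counted from the reactant at its lowest located minimum, by 0.4 kcal/mol: the two values count as about the same. Likewise, at B3LYP-D3(BJ)/def2-SVP, in electronic energy, the SMD (solvation model based on density) continuum model of toluene in place of the gas phase moves the barrier, counted from the reactant at its lowest located minimum, by 0.0 kcal/mol: the two values count as about the same.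

Where does the step lead? The path shows an 8.6 kcal/mol reaction energy in electronic energy between the minima at the two ends of the path at B3LYP-D3(BJ)/def2-SVP in the gas phase. It also shows a -1.3 kcal/mol reaction energy in electronic energy between the minima at the two ends of the path at ωB97M-V/def2-TZVP//B3LYP-D3(BJ)/def2-SVP in the gas phase. The reaction has a -2.5 kcal/mol reaction energy in electronic energy between the reactant and the product, each at its lowest located minimum at ωB97M-V/def2-TZVP//B3LYP-D3(BJ)/def2-SVP in the gas phase. The blind forecast of -22.0 kcal/mol for the reaction energy in electronic energy between the reactant and the product, each at its lowest located minimum at ωB97M-V/def2-TZVP//B3LYP-D3(BJ)/def2-SVP in the gas phase came out 19.5 kcal/mol too low.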